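Which bonds change, and between which atoms, in the step `C[C:7]#[N+:4][CH-:3]/[C:8](C)=[N:1]/c1cc(F)cc(F)c1>>C[c:7]1[n:4][cH:3][c:8](C)[n:1]1-c1cc(F)cc(F)c1`, and what barrier does it have? In the reactant `C[C:7]#[N+:4][CH-:3]/[C:8](C)=[N:1]/c1cc(F)cc(F)c1` a methyl group sits on C7 and another methyl group on C8, while N1 carries a difluorophenyl ring whose two fluorines stand meta to the ring carbon bonded to N1. C3, between N4 and C8, carries one hydrogen. The five atoms C7, N4, C3, C8 and N1 form an open chain: C7 is triply bonded to N4, C8 is doubly bonded to N1, and the formal charges stand on N4, positive, and on C3, negative. As drawn, from left to right, this step is a ring closure of a C-imidoyl nitrile ylide to an imidazole. The two ends of the chain, C7 and N1, are the atoms that meet. C7-N1 forms, the one new bond of the step, and it closes the chain into a five-membered ring. With the imidazole written in one Kekulé form, C7-N4 drops to a double bond, C3-C8 rises to a double bond and C8-N1 drops to a single bond. No atom enters or leaves, so reactant and product are isomers. In the product `C[c:8]1[cH:3][n:4][c:7](C)[n:1]1-c1cc(F)cc(F)c1` both formal charges are gone: N4 is a ring nitrogen with no substituent, N1 bears the difluorophenyl ring, C7 and C8 each bear their methyl group, and C3 keeps its hydrogen. Barriers from the reactant at its lowest located minimum, in electronic energy, in the gas phase, on geometries optimised at B3LYP-D3(BJ)/def2-SVP. From B3LYP/def2-SVP to B3LYP-D3(BJ)/def2-SVP this step's barrier goes from 2.4 kcal/mol to 1.2 kcal/mol: by -1.2 kcal/mol. Eight of ten of the 42 steps of its class computed alike show a move between -1.2 kcal/mol and 0.0 kcal/mol, with a median of -0.9 kcal/mol: this step lies at the lower edge of that span. A next step of this class computed alike: its barrier at B3LYP/def2-SVP plus the class's median, give or take 0.9 kcal/mol, is what to expect at B3LYP-D3(BJ)/def2-SVP: it held in eight of ten or more of these steps. On this step itself 2.4 kcal/mol with the median added gives 1.5 kcal/mol, 0.3 kcal/mol from the 1.2 kcal/mol at B3LYP-D3(BJ)/def2-SVP: within that allowance; with nothing added the two barriers lie 1.2 kcal/mol apart; this step is itself among the 42 steps counted.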